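In the reactant `CS[C:6](=[S:9])[O:7][C@@:3]1(C2CCC2)CC[CH2:2]1`, the oxygen O7 sits on C3, a carbon of a four-membered ring that also bears a cyclobutyl group. Next to C3 in that ring stands C2, which carries H2 among its hydrogens. O7 is joined to C6, and C6 carries the thiocarbonyl sulfur S9 and a methylthio group. The step is drawn as `CS[C:6](=[S:9])[O:7][C@@:3]1(C2CCC2)CC[CH2:2]1>>CS[C:6]([SH:9])=[O:7].C1CC([C:3]2=[CH:2]CC2)C1`. As drawn, from left to right, this step is a Chugaev elimination.

On the right of the drawing, the alkene `[CH:2]1=[C:3](C2CCC2)CC1` keeps the cyclobutyl group on C3, and the fragment `CS[C:6](=[O:7])[SH:9]` carries the former H2 on S9. H2-S9 forms, H2-C2 breaks and C3-O7 breaks. C2-C3 rises to a double bond, O7-C6 rises to a double bond, and C6-S9 drops to a single bond. Bond orders are Wiberg bond orders in the IAO basis.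

The forecaster reasoned that departure from a tertiary carbon would leave C3-O7 weak and polarized. The forecaster expected positive charge at C3 to be stabilized by its alkyl substituents. The forecaster concluded that cleavage of C3-O7 would run ahead of the transfer of H2. The forecaster thought that a double bond inside a four-membered ring would raise the barrier somewhat, and that the tertiary C3 would offset this. The forecaster pictured the reacting atoms moving in one cyclic event, and it concluded that the path would have a single stage. The forecaster judged that the transition state would be central.

What follows is electronic energy at B3LYP-D3(BJ)/def2-SVP in the gas phase, with each barrier counted from the minimum at the reactant end of the path, wherever nothing else is named. How many stages does the path have? The blind forecast that the path would run in one stage holds: the path has a single stage.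

Look at C3-O7 and at H2 between C2 and S9: once 50% of the stretch of the path in which the bonds change lies behind, the electronic energy at B3LYP-D3(BJ)/def2-SVP in the gas phase has come to 28.6 kcal/mol above the minimum at the reactant end of the path; H2-S9 measures 1.95 Å (bond order 0.21), H2-C2 measures 1.17 Å (0.70), C3-O7 measures 2.17 Å (0.25). Where does the transition state lie? 57% of the stretch of the path in which the bonds change lies before the transition state. The blind forecast that the transition state would be central holds: early or late is judged here by the bond orders: on average the three forming and breaking bonds have come 46% of their way at the transition state (early under 40%, late over 60%), which makes it central; the place on the way, in per cent of the stretch, is a second measure.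

Do the bonds change together or one after the other? The blind forecast that C3-O7 would change before H2-C2 along the path holds: along the path C3-O7 changes before H2-C2. For C3-O7 and H2-C2 in turn, C3-O7 is half changed at 34% of the stretch of the path in which the bonds change, and H2-C2 is half changed at 68% of that stretch. The bond forming to S9 has its own mark: H2-S9 is half changed at 69% of that stretch. Seen from the sulfur side, along the path C3-O7 changes before H2-S9. At the saddle point itself, C3-O7 is further along than H2-C2 at the transition state. For the two bonds of H2, at the transition state, H2-C2 and H2-S9 are about equally far along.

How high is the saddle point? The calculation gives a barrier that comes to 34.9 kcal/mol above the minimum at the reactant end of the path, in electronic energy at ωB97M-V/def2-TZVP//B3LYP-D3(BJ)/def2-SVP in the gas phase. The path's own profile carries a barrier that comes to 28.8 kcal/mol above the minimum at the reactant end of the path, in electronic energy at B3LYP-D3(BJ)/def2-SVP in the gas phase. On the height, the blind forecast of 36.0 kcal/mol for the barrier in electronic energy above the minimum at the reactant end of the path at B3LYP-D3(BJ)/def2-SVP in the gas phase came out 7.2 kcal/mol too high.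

Turn again to H2-S9, H2-C2 and C3-O7: once 98% of the stretch of the path in which the bonds change lies behind, the electronic energy at B3LYP-D3(BJ)/def2-SVP in the gas phase has come to 16.8 kcal/mol above the minimum at the reactant end of the path; H2-S9 measures 1.36 Å (bond order 0.90), H2-C2 measures 1.95 Å (0.06), C3-O7 measures 2.54 Å (0.02). The point at 98% of that stretch is not the path's end: its energy stands 6.6 kcal/mol above the minimum at the product end of the path. The step has a reaction energy of 10.2 kcal/mol between the minima at the two ends of the path, in electronic energy at B3LYP-D3(BJ)/def2-SVP in the gas phase.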